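Student: What does the transition state look like when these two molecules close to a ring, and how high is the climb to it?

Tutor: Let us begin where the forecaster began, with nothing but the drawn structures. On seeing them, the forecaster thought of a cycloaddition in which both new bonds would be made in one transition state. The reaction is `COC(=O)[C:2](C#N)=[N+:7]=[N-:6].[CH:5]#[CH:4]>>COC(=O)[C@:2]1(C#N)[N:7]=[N:6][CH:4]=[CH:5]1`, and partner A is `COC(=O)[C:2](C#N)=[N+:7]=[N-:6]`, which bears C2, N6 and N7, and partner B is `[CH:5]#[CH:4]`, which bears C4 and C5. As drawn, C2 carries a methyl ester group and a cyano group as well as the two nitrogens, and the product is a ring of five atoms with two nitrogens side by side. C2-C5 forms and N6-C4 forms.

On the barrier, the forecaster reasoned that the two groups on C2 would pull the occupied orbital of the nitrogen-bearing molecule down, so that its donation to the triple bond would be weakened. The forecaster thought that the bare alkyne should be a poor giver of electrons in its turn, so the opposite donation would be weak as well. With neither frontier interaction expected to help, the forecaster concluded that the climb from the complex would be a demanding one for a cycloaddition.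

On the geometry, the forecaster argued that the carbon end would engage first, since it was thought to carry the bigger orbital coefficient. It reasoned that the new carbon-carbon contact should therefore be the tighter of the two at the saddle point, and that the nitrogen-carbon contact would trail it. The forecaster pictured both contacts as still stretched beyond their final values and the ring as only partly bent, so it expected a transition state lying midway between the two ends.

Now to what the calculation says, taking geometry before energy. The reacting atoms form a ring of five atoms at the saddle point, and the path has a single stage. The vibrational analysis there returns a single imaginary frequency of 500i cm-1. Start with the carbon-carbon contact: the optimised structure has C2-C5 measuring 2.23 Å at the transition state, against C2-C5 measuring 1.50 Å at the product end of the path. The blind forecast of 2.25 Å for C2-C5 at the transition state was 0.02 Å too long, which counts as a hit. The other contact is the one from the end nitrogen to the alkyne carbon, and the same structure shows N6-C4 measuring 2.16 Å, to be set beside N6-C4 measuring 1.43 Å at the product end of the path. For this second distance, the blind forecast of 2.48 Å for N6-C4 at the transition state was 0.32 Å too long. The guess that the carbon-carbon contact would be the tighter one does not hold, as N6-C4 is the shorter at the saddle point.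

Lengths are one view of the saddle point, and bond orders are another. A word on definitions is needed here: the bond orders are of Wiberg's kind, in the IAO basis and the charges are IAO charges, at B3LYP-D3(BJ)/def2-SVP. Of the two new bonds, the bond order of C2-C5 at the transition state, 0.30, and that of N6-C4, 0.33, are about the same. The bonds already present can be asked too, and the analysis finds C5-C4 with a bond order of 2.57 at the transition state and N7-N6 with a bond order of 2.31. Counted as progress, the two forming bonds have made 30% of their change in bond order on average. That brings us to where the saddle point lies along the path: the blind forecast that the transition state would be central does not hold: the saddle point is early.

You also asked about the height. The convention comes before any energy: the level is ωB97M-V/def2-TZVP//B3LYP-D3(BJ)/def2-SVP in the gas phase and the energies are given in electronic energy, unless something else is named; a barrier is counted from the complex of the two partners. It helps to see what the partners pay to reach the saddle-point shape, and here the 23.8 kcal/mol of electronic energy to distort partner A, the 8.6 kcal/mol of electronic energy to distort partner B and the electronic interaction energy of -16.1 kcal/mol between them add up to the barrier of 16.3 kcal/mol in electronic energy above the separated molecules at B3LYP-D3(BJ)/def2-SVP in the gas phase. At the product end, the path arrives at a reaction energy in electronic energy between the minima at the two ends of the path at ωB97M-V/def2-TZVP//B3LYP-D3(BJ)/def2-SVP in the gas phase that comes to -38.6 kcal/mol. The climb itself comes out as a 24.2 kcal/mol barrier in electronic energy above the complex of the two partners at ωB97M-V/def2-TZVP//B3LYP-D3(BJ)/def2-SVP in the gas phase. As for the height, the blind forecast of 22.0 kcal/mol for the barrier in electronic energy above the complex of the two partners at ωB97M-V/def2-TZVP//B3LYP-D3(BJ)/def2-SVP in the gas phase was 2.2 kcal/mol too low.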